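The groups on the reacting atoms can be read directly from the drawing. The nitrone `C1CC1[N+:1](=[CH2:3])[O-:9]` carries a cyclopropyl group on N1, which has a formal positive charge and stands between the methylene carbon C3 and O9, the atom with the formal negative charge. The imine `C/[CH:7]=[N:8]/C` carries a methyl group on C7, which also bears one hydrogen, and a second methyl group on N8. The product side is the single molecule `C[C@H:7]1[O:9][N:1](C2CC2)[CH2:3][N:8]1C`.

The step drawn here, read from left to right, is a 1,3-dipolar cycloaddition of a nitrone to an imine.

On the product side, C3-N8 is a new bond and O9-C7 is a new bond, each joining an atom of the nitrone to an atom of the imine. No bond is gone: C3-N1 drops to a single bond, and N8-C7 drops to a single bond. The product contains a ring of five atoms, running through C7, O9, N1, C3 and N8. N1 and O9 carry no formal charge in the product. C3 is a methylene carbon between N1 and N8. C7 bears a methyl group and a hydrogen along with O9 and N8, and it is drawn as a stereocentre with a defined configuration.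

By reaction energy is meant the difference between the separate, relaxed molecules of the two sides; the two levels differ in how the energy is computed, not in the structures: the geometries are those of B3LYP-D3(BJ)/def2-SVP; the comparison is of electronic energies in the gas phase. For this step the calculation gives a reaction energy of -21.3 kcal/mol at B3LYP-D3(BJ)/def2-SVP and of -24.7 kcal/mol at ωB97M-V/def2-TZVP; the shift is -3.4 kcal/mol. Among the 73 steps counted for this class, the median shift is -2.9 kcal/mol, with eight of ten between -5.4 kcal/mol and -1.5 kcal/mol; among those counted, this step lies inside that span. On a further step of the class, its reaction energy at B3LYP-D3(BJ)/def2-SVP less 2.9 kcal/mol stands for the one at ωB97M-V/def2-TZVP, allowing 2.5 kcal/mol (how far that span reaches from its median); the margin is on the shift between the two levels alone, not on how accurate either level is. Applied to this step, the rule turns -21.3 kcal/mol into -24.2 kcal/mol (less 2.9 kcal/mol), against -24.7 kcal/mol at ωB97M-V/def2-TZVP; the two values lie 0.5 kcal/mol apart, inside the margin.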